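Question: which bonds change in `C/C(C1CCC1)=[C:3]1/[CH2:5][C:2](=O)[O:1]1>>CC(C1CCC1)=[C:3]=[CH2:5].O=[C:2]=[O:1]`, and what barrier does the calculation give for this step? The step drawn here, read from left to right, is a loss of carbon dioxide from a 4-alkylidene beta-lactone to an allene. The bonds to be broken are C5-C2 and O1-C3, while C5-C3 rises to a double bond and C2-O1 rises to a double bond. The two broken bonds lie in the four-membered ring of the reactant, formed by O1, C2, C5 and C3, and they share no atom. C5 is a methylene carbon bearing two hydrogens. C2 is the carbonyl carbon of the lactone, with a double bond to the oxygen outside the ring and a single bond to O1. C3 carries, outside the ring, a double bond to an unlabelled carbon that bears a methyl group and a cyclobutyl group. The products are two separate molecules. The allene has C3 as its central carbon and C5 as its methylene end, and C2 with its two oxygens, O1 among them, makes up the carbon dioxide. Each barrier stands above the reactant at its lowest located minimum; every barrier here is an electronic energy at B3LYP-D3(BJ)/def2-SVP; every structure stays as optimised in the gas phase; a solvent model changes the energy alone. For this step the calculation gives a barrier of 44.4 kcal/mol in the gas phase and of 40.8 kcal/mol in a conductor-like polarizable continuum model of acetonitrile: the change of medium shifts the barrier by -3.6 kcal/mol. Among the steps counted for the class, 60 in all, the median shift of the barrier is -2.1 kcal/mol; eight of ten lie between -3.6 kcal/mol and -0.5 kcal/mol; this step belongs to those counted and lies at the lower edge of that span. Should a further step of the class come up, take 2.1 kcal/mol off its barrier in the gas phase to estimate the one in the conductor-like model of acetonitrile, in most cases within 1.6 kcal/mol (so far does the span reach from its median); the margin takes up the spread of the shift: how near a continuum model comes to a real solvent is another matter; with 1.6 kcal/mol of margin on 2.1 kcal/mol, eight cases of ten share the sign of the shift, while its size runs from -3.6 kcal/mol to -0.5 kcal/mol. This step's barrier by the rule is 44.4 kcal/mol less 2.1 kcal/mol, which is 42.3 kcal/mol, and the calculation in the conductor-like model of acetonitrile has 40.8 kcal/mol, a distance of 1.5 kcal/mol, inside the margin; had nothing been taken off, 3.6 kcal/mol would lie between the two.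

How often such an estimate holds was counted on some computed cases of the class; for further cases it may hold less often.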